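`C[B:8](C)[C@@H:4]1[CH:9]=[CH:6][CH:2]=[C:5]1c1ccc(C#N)cc1`

B8-C5 has to be made and B8-C4 has to be broken in the reaction `C[B:8](C)[C@@H:4]1[CH:9]=[CH:6][CH:2]=[C:5]1c1ccc(C#N)cc1>>C[B:8](C)[C@:5]1(c2ccc(C#N)cc2)[CH:4]=[CH:9][CH:6]=[CH:2]1`. The step drawn here, read from left to right, is a [1,5]-sigmatropic shift of a boryl group around a cyclopentadiene ring. The reactant is a cyclopentadiene: a five-membered all-carbon ring with two double bonds and one saturated ring carbon. That saturated carbon is C4, which bears one hydrogen and the boron atom B8. Two methyl groups complete the substitution at B8, which therefore has three carbon neighbours and carries no formal charge. C4 has C5 as its ring neighbour on one side and C9 on the other. C5 bears no hydrogen; it holds a phenyl ring with a cyano group in the para position, and it is double-bonded to C2. The other double bond of the ring is C6-C9, and C2, C6 and C9 each bear one hydrogen. The boryl group stands on C4 in the reactant and on C5 in the product, so B8-C4 breaks and B8-C5 forms. Four ring bonds change their order in the same step: C5-C2 drops to a single bond, C6-C9 drops to a single bond, C4-C9 rises to a double bond and C2-C6 rises to a double bond. The bond between C4 and C5 is drawn single on both sides of the reaction. In the product the saturated ring carbon is C5, which now bears both the boryl group and the cyanophenyl ring, while C4 keeps its hydrogen and has C9 as its double-bond partner. On geometries from B3LYP-D3(BJ)/def2-SVP throughout: electronic energies in the gas phase, with barriers from the reactant at its lowest located minimum. From B3LYP-D3(BJ)/def2-SVP to B3LYP-D3(BJ)/def2-TZVP this step's barrier goes from 9.8 kcal/mol to 10.6 kcal/mol: by +0.8 kcal/mol. Of its class 38 steps are computed alike: for them that move has a median of +0.7 kcal/mol, and eight of ten lie between +0.3 kcal/mol and +0.9 kcal/mol: this step lies inside that span. A next step of this class computed alike: its barrier at B3LYP-D3(BJ)/def2-SVP plus the class's median, give or take 0.4 kcal/mol, is what to expect at B3LYP-D3(BJ)/def2-TZVP: it held in eight of ten or more of these steps. On this step itself 9.8 kcal/mol with the median added gives 10.5 kcal/mol, 0.1 kcal/mol from the 10.6 kcal/mol at B3LYP-D3(BJ)/def2-TZVP: within that allowance; taken as it is, the barrier at B3LYP-D3(BJ)/def2-SVP misses that at B3LYP-D3(BJ)/def2-TZVP by 0.8 kcal/mol; this step is itself among the 38 steps counted.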